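`C/[C:2](O)=[C:6](/N)[C:9](=O)[CH3:7]`

Two channels are drawn from the same reactant: which bonds change in each, and how high is each barrier?

Begin with what the drawing shows. The reactant is `C[C:9](=[O:1])/[C:6](N)=[C:2](\C)O`. C9 carries a methyl group and a doubly bonded oxygen, O1. Next to it stands C6, which bears the amino group. C6 is doubly bonded to C2, and C2 carries a hydroxyl group and a second methyl group. In channel 1 the methyl group on C9 receives its own label, C7.

Take channel 2: `C[C:9](=[O:1])/[C:6](N)=[C:2](\C)O>>C[C:9]1=[C:6](N)[C:2](C)(O)[O:1]1`. The new bond C2-O1 forms, and the product has a four-membered ring of O1, C9, C6 and C2. C6-C2 drops to a single bond, C6-C9 rises to a double bond, and C9-O1 drops to a single bond.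

Now channel 1: `C/[C:2](O)=[C:6](/N)[C:9](=O)[CH3:7]>>C[C:2](O)([C:6](N)=[C:9]=O)[CH3:7]`. Here C7-C9 breaks and the new bond C7-C2 forms. C6-C9 rises to a double bond and C6-C2 drops to a single bond. In the product C9 is doubly bonded to both C6 and its oxygen, and C2 carries the hydroxyl group and two methyl groups. In each channel the reacting atoms form a ring of four atoms at the transition state.

What would one expect from these structures alone? The forecaster reasoned that a saturated methyl group had no lone pair or p orbital to ease the bridging between two carbons. It judged that the migrating carbon would be close to a bare fragment at the saddle point. The forecaster reasoned that O1 would bring lone pairs and conjugation to the closure onto C2, so that closure should be polarised and delocalised. It mistakenly thought that the amino group, whose lone pair in fact donates to C2 and not to O1, would make O1 more nucleophilic; it also thought that the hydroxyl group would stabilise cationic character at C2. The forecaster expected that channel 2 would have the lower barrier, and it guessed a figure for the gap between the two.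

Unless something else is named, an energy here is an electronic energy at B3LYP-D3/TZVP in the gas phase, and a barrier is counted from the reactant as the data set optimised it on its own. The energies are the RGD1 data set's own, at B3LYP-D3/TZVP; the set assigned each saddle point to its reaction with a trained classifier and reports no path followed from any of them at a DFT level; bond orders and charges are ours, at B3LYP-D3(BJ)/def2-SVP on the data set's geometries. The blind forecast that channel 2 would have the lower barrier holds: the barrier in electronic energy at B3LYP-D3/TZVP in the gas phase (above the reactant as the data set optimised it on its own) on channel 2, 36.3 kcal/mol, is lower than that on channel 1, 75.7 kcal/mol. On the size of the difference: the blind forecast of 25.0 kcal/mol for the gap by which channel 2 would lie below the other, both barriers taken in electronic energy at B3LYP-D3/TZVP in the gas phase (above the reactant as the data set optimised it on its own), came out 14.4 kcal/mol too small.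

Now look inside the two saddle points. By bond order is meant the Wiberg bond order in the IAO basis, at B3LYP-D3(BJ)/def2-SVP on the data set's geometries. The one bond that forms in channel 2 is C2-O1: C2-O1 has made 42% of its change in bond order at the transition state of channel 2. Channel 1 has a forming bond, C7-C2, and a breaking bond, C7-C9: C7-C2 has made 36% of its change in bond order at the transition state of channel 1, and C7-C9 has made 55% of its change in bond order. For that channel as a whole, the two forming and breaking bonds have made 46% of their change in bond order on average. That saddle point also has a synchronicity of 0.79 at the transition state of channel 1.

What of the two products? The reaction energy in electronic energy at B3LYP-D3/TZVP in the gas phase (between the molecules of the two sides, each as the data set optimised it on its own) on channel 2, 27.0 kcal/mol, is higher than that on channel 1, 16.6 kcal/mol.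

Set the two barriers side by side once more: the barrier in electronic energy at B3LYP-D3/TZVP in the gas phase (above the reactant as the data set optimised it on its own) of channel 2 lies 39.4 kcal/mol below that of channel 1. No winner is named among these channels: the data set holds further channels from this reactant that are not told here.

One question remains, where each saddle point stands between its two sides: the transition state is central in both channels.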